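`C1[CH:2]=[CH:8][CH:7]=[CH:9]1.O=C(C(F)(F)F)[CH:1]=[CH2:5]`

The bonds to be made are C2-C5 and C9-C1, and you can find all four of their atoms in the reaction as drawn: `C1[CH:2]=[CH:8][CH:7]=[CH:9]1.O=C(C(F)(F)F)[CH:1]=[CH2:5]>>O=C(C(F)(F)F)[C@H:1]1[C@H:9]2C[C@H:2]([CH:8]=[CH:7]2)[CH2:5]1`. As drawn, from left to right, this step is a Diels-Alder reaction. What are the two molecules? The diene, `[CH:8]1=[CH:2]C[CH:9]=[CH:7]1`, is cyclopentadiene: a five-membered carbon ring with double bonds C2-C8 and C7-C9, and an unlabelled methylene carbon linking C2 and C9. Its partner, `[CH2:5]=[CH:1]C(=O)C(F)(F)F`, carries the double bond C5-C1: C5 is a methylene end, and C1 bears one hydrogen and the trifluoroacetyl group. Which atoms meet? You take the diene's two ends, C2 and C9, and join C2 to C5 and C9 to C1. What happens to the double bonds you started with? C2-C8, C7-C9 and C5-C1 each drop to a single bond, and C8-C7 rises to a double bond. And what is new in the product, `O=C([C@@H:1]1[CH2:5][C@H:2]2[CH:8]=[CH:7][C@@H:9]1C2)C(F)(F)F`? A six-membered ring closes through C1, C5, C2, C8, C7 and C9, with the old methylene carbon as a bridge across it between C2 and C9. C1 now bears C9 as well as the trifluoroacetyl group, and C2 now bears C5. The two barriers told here count from the separated molecules; in this class two molecules meet at the saddle point; all at B3LYP-D3(BJ)/def2-SVP in the gas phase, the geometries and harmonic frequencies too. The transition state computed for this step is the exo one; the endo one lies lower in energy. No vibration is ever at rest; what all of them keep at absolute zero is the zero-point energy, and its change enters the barrier. +2.1 kcal/mol: that is the correction of this step, whose barrier is 2.3 kcal/mol in electronic energy and 4.4 kcal/mol with zero-point energy. Among 3,922 steps of this class the correction runs from +1.3 kcal/mol to +2.1 kcal/mol in four cases of five, with +1.7 kcal/mol as its median; the step told here lies at the upper end of that range. With 1.7 kcal/mol added, the electronic barrier met the barrier with zero-point energy within 0.4 kcal/mol in at least four of five counted steps; the same serves for a further step of the class. Here: 2.3 kcal/mol plus 1.7 kcal/mol makes 4.0 kcal/mol, against 4.4 kcal/mol computed: 0.4 kcal/mol apart, inside the margin.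

How often such an estimate holds was counted on some computed cases of the class; for further cases it may hold less often.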